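Look at the drawing and ask what sits on the reacting atoms: `c1coc([C:1]2=[CH:7][CH2:12][CH2:3][CH:11]=[CH:5]2)c1.[CH2:9]=[CH2:8]>>c1coc(-[c:1]2[cH:5][cH:11][cH:3][cH:12][cH:7]2)c1.[CH3:9][CH3:8]`. As drawn, from left to right, this step is a transfer of two hydrogens from a dihydroarene to an alkene, drawn as one step. What do you have on the left? One molecule is a cyclohexadiene, a six-membered carbon ring with two carbon-carbon double bonds and a furan ring as its substituent. The other is ethene. And on the right? You have a furan ring bonded to a benzene ring, and you have ethane. Where are the reacting atoms? In the ring, C12 and C3 are neighbouring methylene groups, each bearing two hydrogens. The furan ring stands on C1, one ring atom away from C12. In ethene, C8 and C9 are two methylene ends with no substituent. Which bonds are new on the right? H12-C9 forms, and H3-C8 forms, one new bond to hydrogen at each end of ethene. Which are gone? H12-C12 breaks and C3-H3 breaks, and each of these two ring carbons keeps one hydrogen. C9-C8 drops to a single bond. C12-C3 gains double-bond character, as do C12-C7, C3-C11 and C1-C5, all of them bonds of the benzene ring on the right. C1-C7 and C11-C5, drawn double on the left, are bonds of that same ring on the right. Geometries, harmonic frequencies and energies are all computed at B3LYP-D3(BJ)/def2-SVP in the gas phase; each reaction energy is the difference between the separate, relaxed molecules of the two sides: what the product side has, less what the reactant side has; the class is one in which two molecules become two others. This step's reaction energy is -43.3 kcal/mol in electronic energy and -42.1 kcal/mol with zero-point energy: a correction of +1.2 kcal/mol. The correction is a change in zero-point energy, the energy that every vibration keeps even at absolute zero: the product side's less the reactant side's. Class aside, over 2,071 computed steps in which two molecules become two others, none larger than 23 non-hydrogen atoms, the corrections have their median at +1.2 kcal/mol; -0.2 kcal/mol to +1.8 kcal/mol holds four in five; without a class to go by, the estimate is the electronic reaction energy plus 1.2 kcal/mol, give or take 1.4 kcal/mol. A step run backwards has the opposite correction, though, so that estimate holds only for steps like those counted. Among 42 counted steps of this class the median correction is +1.2 kcal/mol; +0.8 kcal/mol to +1.4 kcal/mol holds four in five; this step lies inside that range. On a further step of the class the estimate of the reaction energy with zero-point energy is its electronic reaction energy plus 1.2 kcal/mol, give or take 0.4 kcal/mol (how far that range reaches from its median); it is the correction's spread that the margin measures: how accurate the reaction energy is at this level is another matter. For this step the coarser estimate, -42.1 kcal/mol, meets the computed value to the tenth. With the class's median, -43.3 kcal/mol plus 1.2 kcal/mol, the estimate for this step, -42.1 kcal/mol, meets the computed value to the tenth; the two estimates are equally close.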